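Bonds to make and break, labels as in `C[NH:3][CH:6]=O.N/[CH:4]=[N:7]\O>>C[NH:3][N:7](O)[CH:4](N)[CH:6]=O`: C6-C4 and N3-N7 form, N3-C6 breaks. In this step a carbon-carbon bond forms, a nitrogen-nitrogen bond forms, a carbon-nitrogen bond breaks and a carbon-nitrogen double bond becomes a single bond; the steps of its class, steps that start from two molecules, taken from a public data set and computed anew, all share this pattern of bonds between the same elements. In the steps of one class the same bonds change and the same ones share an atom; the members have at most 10 non-hydrogen atoms. One molecule, `C[NH:3][CH:6]=O`, is a formamide: N3 carries a methyl group and one hydrogen besides C6, and C6 is the carbonyl carbon, with one hydrogen and the doubly bonded oxygen. The other molecule, `N/[CH:4]=[N:7]\O`, is an oxime of formamide. Its C4 and N7 are joined by the double bond; C4 carries an amino group and one hydrogen, and N7 carries a hydroxy group. Two molecules go in and one comes out. The carbonyl carbon C6 leaves N3 for C4, and N3 takes up N7, so each end of the double bond picks up one of the two atoms of the amide link. At the saddle point the reacting atoms N3, C6, C4 and N7 form a ring of four atoms. C4-N7 drops to a single bond. What is new in `C[NH:3][N:7](O)[CH:4](N)[CH:6]=O` is the chain from N3 through N7 and C4 to C6: N3 now bears N7 in place of C6, N7 bears N3 and its hydroxy group beside C4, and C4 bears the amino group, one hydrogen and an aldehyde group built on C6. Geometries from B3LYP-D3(BJ)/def2-SVP; on them electronic energies in the gas phase, barriers from the separated molecules. This step's barrier reads 89.1 kcal/mol at M06-2X/def2-TZVP and 87.1 kcal/mol at ωB97M-V/def2-TZVP, a move by -2.0 kcal/mol. Eight of ten of the 44 steps of its class computed alike show a move between -2.5 kcal/mol and -0.9 kcal/mol, with a median of -1.7 kcal/mol: this step lies inside that span. What to allow for on a next step of this class computed alike: 0.8 kcal/mol around the barrier at M06-2X/def2-TZVP with the class's median added, as in eight of ten or more of these steps. If nothing is added, this step's barrier at M06-2X/def2-TZVP is 2.0 kcal/mol off the one at ωB97M-V/def2-TZVP; with the median added the sum reads 87.4 kcal/mol and misses by 0.3 kcal/mol: within the allowance. This step belongs to the 44 steps counted.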